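On seeing the structures, the forecaster thought of a shift of a hydroxyl group from one carbon to its neighbour. The reaction as drawn is `O[C:5]#[C:2][CH:7](O)[OH:3]>>[H]/[O+]=[C-:5]\[C:2]([OH:3])=[CH:7]\O`. In the reactant `O[C:5]#[C:2][CH:7](O)[OH:3]`, O3 is bonded to C7, a carbon that carries a second hydroxyl group and one hydrogen, and C7 is bonded to C2 of the triple bond. In the product `[H]/[O+]=[C-:5]\[C:2]([OH:3])=[CH:7]\O`, O3 is bonded to C2. Between the two drawings O3-C2 forms and C7-O3 breaks. O3, C7 and C2 are the three reacting atoms, and at the transition state they form a ring of three atoms.

The forecaster judged the reactant to be an ordinary hydroxyalkyne and the product to be a carbene-like isomer of high energy. It reasoned that the step should therefore cost much energy, and that the transition state should be late. The forecaster pictured O3 bridging C7 and C2, with its lone pairs expected to support such a bridge. It thought that the second hydroxyl group on C7 should ease the departure of O3. The forecaster argued that the cost of turning the alkyne into the divalent carbon centre would have to be paid within the barrier, and that a further intrinsic part would come on top of it. For the geometry, the forecaster inferred from the late position that C7-O3 should already be long, while O3-C2 should be closer to its final value.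

Now to what the calculation gives, geometry first. The saddle point shows O3-C2 at 1.75 Å and C7-O3 at 2.07 Å at the transition state. A word on the quantities that describe the bonding: charges are IAO charges and bond orders are Wiberg bond orders in the IAO basis, at B3LYP-D3(BJ)/def2-SVP on the data set's geometries. The two bonds of the bridge have a bond order of 0.49 for O3-C2 at the transition state and a bond order of 0.34 for C7-O3. On how far each has come: O3-C2 has made 46% of its change in bond order, and C7-O3 has made 73% of its change in bond order. For the pair as a whole, the two forming and breaking bonds have made 60% of their change in bond order on average. The carbon skeleton has a bond order of 1.96 for C5-C2 and a bond order of 1.19 for C7-C2. The charges in the ring of three atoms are -0.59 e on O3, 0.28 e on C7 and -0.10 e on C2.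

The energies need their convention before they are quoted: the level is B3LYP-D3/TZVP in the gas phase and the energies are given in electronic energy, unless something else is named; a barrier is counted from the reactant as the data set optimised it on its own. The RGD1 data set gives the energies, at B3LYP-D3/TZVP; ours, on the set's geometries, are the bond orders and charges, at B3LYP-D3(BJ)/def2-SVP; the set assigned the saddle point to this reaction with a trained classifier, and it reports no path followed from it at a DFT level. For the forward direction the calculation gives a 67.4 kcal/mol barrier in electronic energy at B3LYP-D3/TZVP in the gas phase (above the reactant as the data set optimised it on its own). For the two sides it gives a reaction energy in electronic energy at B3LYP-D3/TZVP in the gas phase (between the molecules of the two sides, each as the data set optimised it on its own) that comes to -0.7 kcal/mol. For the way back it gives a 68.1 kcal/mol reverse barrier in electronic energy at B3LYP-D3/TZVP in the gas phase (above the product as the data set optimised it on its own).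

The verdicts can now be taken item by item. On the barrier: the blind forecast of 48.0 kcal/mol for the barrier in electronic energy at B3LYP-D3/TZVP in the gas phase (above the reactant as the data set optimised it on its own) came out 19.4 kcal/mol too low. On the position of the saddle point: the blind forecast that the transition state would be late does not hold: the saddle point is central. On the forming bond: the blind forecast of 1.65 Å for O3-C2 at the transition state came out 0.10 Å too short, which counts as a hit. On the breaking bond: the forecast of 1.95 Å for C7-O3 came out 0.12 Å too short, which counts as a hit.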